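`C[C@:5](C(F)(F)C(F)(F)F)([CH2:9][CH:8]=[CH2:1])[CH:7]=[CH2:3]>>C/[C:5](C(F)(F)C(F)(F)F)=[CH:7]\[CH2:3][CH2:1][CH:8]=[CH2:9]`

`C[C@@:5](C1OCCO1)([CH2:9][CH:8]=[CH2:1])[CH:7]=[CH2:3]>>C/[C:5](C1OCCO1)=[CH:7]\[CH2:3][CH2:1][CH:8]=[CH2:9]`

The two reactions drawn here belong to one class: read from left to right, each is a Cope rearrangement.

In both reactants the same six carbons react, in the chain C1, C8, C9, C5, C7, C3. C1 and C8 share a double bond, as do C7 and C3, and C9 and C5 are joined by the single bond at the centre of the chain. C5 is a quaternary carbon: it bears C7, C9, a methyl group and one further group. In each reaction the C1-C3 bond forms and the C9-C5 bond breaks; in the same step C8-C9 and C5-C7 each rise to a double bond, and C1-C8 and C7-C3 each drop to a single bond. The one group that is changed is the further group on C5, an atom of the bond that breaks. In the pentafluoroethyl member it is a two-carbon chain bearing five fluorines, bound to C5 through its difluorinated carbon. In the 1,3-dioxolan-2-yl member it is a five-membered ring of three carbons and two oxygens, bound to C5 through the carbon between the two oxygens. Each product is an open-chain diene whose chain runs C5, C7, C3, C1, C8, C9, with a terminal methylene at C9 and with the methyl group and the changed group on C5.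

Each structure is the one optimised in the gas phase, and the solvent model is laid on it by a single point; the kind of energy and the level stay the same throughout: electronic energy, at B3LYP-D3(BJ)/def2-SVP; two barriers that lie 1.0 kcal/mol or less apart count as too close to call; the two barriers have one kind of zero: the reactant at its lowest located minimum. The barriers in the gas phase are 27.7 kcal/mol for the pentafluoroethyl member and 32.1 kcal/mol for the 1,3-dioxolan-2-yl member: the pentafluoroethyl member has the lower one, by 4.4 kcal/mol. For the pentafluoroethyl member the barrier in a conductor-like polarizable continuum model of acetonitrile is 27.9 kcal/mol, for the 1,3-dioxolan-2-yl member it is 31.8 kcal/mol; between the two lies a gap of 3.9 kcal/mol, the pentafluoroethyl member being the lower. With the change of medium the pentafluoroethyl member's barrier moves by +0.2 kcal/mol and the 1,3-dioxolan-2-yl member's by -0.3 kcal/mol; taken as the 1,3-dioxolan-2-yl member's barrier less the pentafluoroethyl member's, the gap is +4.4 kcal/mol in the gas phase and +3.9 kcal/mol in the conductor-like model of acetonitrile, a move of 0.5 kcal/mol. For the 249 pairs counted in this class, which 192 reactions make up, a single barrier moves by a median of 0.2 kcal/mol, the gap of a pair by a median of 0.3 kcal/mol, signs left aside; eight of ten gaps keep within 0.5 kcal/mol; counted over the 150 pairs whose gap is called in the gas phase: the same order in the conductor-like model of acetonitrile in 144, the other order in none, too close to call in 6; this pair is among those counted. Should a further pair of this class come up, the gap in the conductor-like model of acetonitrile is estimated as the gap in the gas phase, plus or minus 0.5 kcal/mol in eight cases of ten; against a gap's 0.3 kcal/mol, a barrier's own median move is 0.2 kcal/mol: no more; these numbers leave aside how near the continuum model comes to the truth. Here the gap moves by 0.5 kcal/mol and so lies within the 0.5 kcal/mol that eight of ten keep; the order of the two holds, with the pentafluoroethyl member the lower in the gas phase as in the conductor-like model of acetonitrile.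

How often such an estimate holds was counted on some computed cases of the class; for further cases it may hold less often.

Outside that comparison, on the same geometries, the more reliable ωB97M-V/def2-TZVP gives gas-phase barriers of 34.7 kcal/mol for the pentafluoroethyl member and 38.9 kcal/mol for the 1,3-dioxolan-2-yl member.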